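Question: for the addition of `C[CH2:1][OH:8]` to `C[C:5](C)=[CH:7]N` giving `CCC(C)(C)[C@@H](N)O`, which bonds change, how far has each come at the saddle point, and how high is the barrier?

Read the structures as drawn. C5 carries two methyl groups and is doubly bonded to C7, which bears one hydrogen and the amino group. In the alcohol, C1 is a methylene carbon holding a methyl group and the hydroxyl oxygen O8. In the product C1 sits on C5 and O8 sits on C7. Two bonds form, C1-C5 and O8-C7. One bond, C1-O8, breaks. C5-C7 drops to a single bond. The four reacting atoms make a ring of four atoms at the transition state.

The forecaster reasoned that adding a single bond to a double bond through such a small ring is electronically unfavourable. It reasoned that an unactivated carbon-oxygen bond would have to be cleaved with attack on C1 from the front side, so the barrier should be very high. The forecaster thought that the amino group pushes electron density onto C5 and would steady positive charge growing on C7, which should take something off the barrier. The forecaster argued that charge separation without a medium is costly and that the two methyl groups on C5 would get in the way. For the geometry, the forecaster pictured an ethyl group handed from oxygen to C5, with C1-C5 expected to be partly made. It reasoned that C7 would have little need of the oxygen, so the O8-C7 contact should be the longer of the two. The forecaster inferred that C1-C5 would be further along than O8-C7.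

The energies are electronic energies at B3LYP-D3/TZVP in the gas phase, each side as the set optimised it, each molecule on its own: the energies and the saddle point come from the RGD1 data set, which assigned the saddle point to this reaction with a trained classifier and reports no path followed from it at a DFT level. Ours are the bond orders (Wiberg, IAO basis) and the IAO charges, at B3LYP-D3(BJ)/def2-SVP on the set's geometries.

The optimised saddle point has C1-C5 at 2.37 Å and O8-C7 at 2.19 Å and C1-O8 at 2.17 Å at the transition state. For the carbon-carbon contact, the forecast of 2.20 Å for C1-C5 came out 0.17 Å too short. The forecast of 2.45 Å for O8-C7 came out 0.26 Å too long. The bond orders say how much bonding these distances carry: the bond order of C1-C5 at the transition state, 0.39, is larger than that of O8-C7, 0.23. On how far each bond has come: C1-C5 has made 39% of its change in bond order at the transition state, and O8-C7 has made 24% of its change in bond order. Turning to these two forming bonds: the blind forecast that C1-C5 would be further along than O8-C7 at the transition state has the bond orders leaning in its favour, as they put C1-C5 ahead, though that bond does not lead by enough on every measure for a firm call. The breaking bond can be placed against both: C1-O8 has made 59% of its change in bond order at the transition state, and at the transition state, C1-C5 is less advanced than C1-O8. Likewise, at the transition state, C1-O8 is further along than O8-C7. The double bond keeps a bond order of 1.38 for C5-C7 at the transition state. Overall, the three forming and breaking bonds have made 41% of their change in bond order on average, and the saddle point is central.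

Now the energies. The calculation finds a barrier of 79.0 kcal/mol above the separate reactants. As to its height, the blind forecast of 78.0 kcal/mol for the barrier came out 1.0 kcal/mol too low, which counts as a hit. Comparing the two sides yields a reaction energy that comes to -21.3 kcal/mol. The way back faces a reverse barrier of 100.3 kcal/mol above the product.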